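`C=[C:1]([C:3](C)=O)[NH:4]/[C:2](C)=[N:9]\[H]`

Let us start with the bookkeeping of bonds. C3-H9 forms. N9-H9 breaks, N4-C2 breaks, and C3-C1 breaks. We write the whole step on the board as `C=[C:1]([C:3](C)=O)[NH:4]/[C:2](C)=[N:9]\[H]>>C[CH:3]=O.C[C:2]#[N:9].C=[C:1]=[NH:4]`.

Our starting molecule is `C=[C:1]([C:3](C)=O)[NH:4]/[C:2](C)=[N:9]\[H]`. C1 carries the acetyl carbon C3, a terminal methylene group and the nitrogen N4. N4 is joined in turn to C2, and C2 bears a methyl group and the imine nitrogen N9 with its hydrogen H9. We follow the chain H9, N9, C2, N4, C1, C3, and then H9 has to reach C3. At the saddle point the reacting atoms form a ring of six atoms.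

Three fragments leave. C3 takes H9 and departs as `CC=O`. In the drawn structures C2-N9 rises to a triple bond, which gives `CC#N`. N4-C1 rises to a double bond, and what remains is `C=C=N`.

Three bonds break and one forms, so we have two questions. How high is the barrier for this fragmentation? And by how much does the number differ when the energy is taken at another level on the same optimised structures?

We need a convention here: unless something else is named, an energy here is an electronic energy at B3LYP-D3(BJ)/def2-SVP in the gas phase, and a barrier is counted from the minimum at the reactant end of the path. For the climb to the saddle point the calculation gives a barrier of 90.3 kcal/mol in electronic energy above the minimum at the reactant end of the path at B3LYP-D3(BJ)/def2-SVP in the gas phase. The other end of the path lies at a reaction energy of 30.5 kcal/mol in electronic energy between the minima at the two ends of the path at B3LYP-D3(BJ)/def2-SVP in the gas phase.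

We now go through the other levels, one after another. On the same geometries we obtain a barrier of 90.9 kcal/mol in electronic energy above the minimum at the reactant end of the path at B3LYP/def2-SVP//B3LYP-D3(BJ)/def2-SVP in the gas phase. Beside it we note that at B3LYP-D3(BJ)/def2-SVP, in electronic energy, the D3(BJ) dispersion term moves the barrier, counted from the minimum at the reactant end of the path, by 0.6 kcal/mol, which counts as about the same.

Next on the board are the two levels with the triple-zeta basis set. One of them has a barrier of 93.9 kcal/mol in electronic energy above the minimum at the reactant end of the path at M06-2X/def2-TZVP//B3LYP-D3(BJ)/def2-SVP in the gas phase. Against the geometry's own level, in electronic energy in the gas phase, the change from B3LYP-D3(BJ)/def2-SVP to M06-2X/def2-TZVP//B3LYP-D3(BJ)/def2-SVP raises the barrier, counted from the minimum at the reactant end of the path, by 3.5 kcal/mol. Its value for the whole step is a reaction energy of 28.2 kcal/mol in electronic energy between the minima at the two ends of the path at M06-2X/def2-TZVP//B3LYP-D3(BJ)/def2-SVP in the gas phase.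

For the remaining level we find a barrier of 95.0 kcal/mol in electronic energy above the minimum at the reactant end of the path at ωB97M-V/def2-TZVP//B3LYP-D3(BJ)/def2-SVP in the gas phase, and the fragments come out at a reaction energy of 27.9 kcal/mol in electronic energy between the minima at the two ends of the path at ωB97M-V/def2-TZVP//B3LYP-D3(BJ)/def2-SVP in the gas phase. Here, in electronic energy in the gas phase, the change from B3LYP-D3(BJ)/def2-SVP to ωB97M-V/def2-TZVP//B3LYP-D3(BJ)/def2-SVP raises the barrier, counted from the minimum at the reactant end of the path, by 4.6 kcal/mol.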